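The question is which bonds change in `Oc1c([c:5]c(cc1C(C)=O)CCC)N(C[CH:6]=[CH2:3])C(c1n[nH]nn1)=O>>c1(nn[nH]n1)C(=O)N1C[C@@H:6]([CH2:3])[c:5]2c(CCC)cc(C(C)=O)c(O)c21`, how long the forming bond is at the saddle point, and how high the barrier stands.

In the reactant, C5 is the ring carbon that carries the radical. One ring neighbour of C5 bears the propyl group and the other bears the amide nitrogen. That nitrogen also bears the allyl group, in which the inner carbon C6 is double-bonded to the terminal carbon C3. The same ring also holds a hydroxyl group and an acetyl group. Between the two drawings the new bond C6-C5 forms, and C3-C6 becomes a single bond. In the product the radical sits on C3. As drawn, the step is an attack of an aryl radical on an allyl group that makes a five-membered ring.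

From the structures one would expect a very reactive aryl radical. The forecaster reasoned that this radical gave way to a more stable alkyl radical, and a pi bond to a sigma bond. That trade should make the step strongly exothermic. The forecaster concluded that the transition state should be early, with a long forming bond. The forecaster reasoned that the short tether would compress that bond slightly. The forecaster expected a fast closure, with some cost in the barrier from the short tether.

The computed geometry shows C6-C5 at 2.29 Å in the transition state, with C3-C6 of length 1.35 Å at the saddle point. For comparison, the reactant has C3-C6 at 1.32 Å in the path's first minimum. The product has C3-C6 at 1.48 Å at the end of the path and a C6-C5 distance of 1.53 Å at the end of the path. The blind forecast of 2.30 Å for C6-C5 in the transition state came out 0.01 Å too long.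

Now the energies: gas-phase electronic energy is meant, measured from the reactant-side minimum. A neural network potential named OrbMol v2 gave both energies and geometries. This step has a 3.5 kcal/mol barrier. Next comes a reaction energy of -30.7 kcal/mol from one end of the path to the other. The blind guess of 6.0 kcal/mol for the barrier turned out 2.5 kcal/mol too high. The barrier comes from a single starting conformer. The potential approximates ωB97M-V in def2-TZVPD.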